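The forecaster thought first about the ring and what would leave it. I put the step down as drawn: `COc1ccc(-[c:8]2[n:6][s:4][c:1](=O)[o:2]2)o1>>COc1ccc([C:8]#[N+:6][S-:4])o1.O=[C:1]=[O:2]`. As drawn, from left to right, this step is a loss of carbon dioxide from a 1,3,4-oxathiazol-2-one to a nitrile sulfide.

I read the drawing slowly. The central ring has five atoms. Going round it I meet C8, N6, S4, C1 and O2, and then C8 again. C1 carries a carbonyl oxygen. C8 carries a furan ring, and that furan bears a methoxy group. On the right side C1 and O2 stand in `O=[C:1]=[O:2]`. The rest is `COc1ccc([C:8]#[N+:6][S-:4])o1`, with C8 triply bonded to N6, a positive nitrogen and a negative sulfur. Two ring bonds must break. C8-O2 breaks. S4-C1 breaks. That much is drawing. I commit to it and go on.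

Now the reasoning from the structures alone. The forecaster reasoned that C8-O2 would be the weaker link. It argued that O2 would end up in carbon dioxide and that C8 would move toward a triple bond. It expected S4-C1 to be softer and to hold on for longer. The forecaster assumed that the two breaks would run out of step. The forecaster reasoned that the ring would give up its own stabilisation before the products paid anything back. That loss should set the height of the barrier. It expected the furan group on C8 to ease the climb a little. The forecaster concluded with a figure for the barrier and a length for each breaking bond. It judged the saddle point central overall.

Now the calculation, one question at a time. I begin with the geometry. How long is C8-O2? The optimised reactant has a C8-O2 distance of 1.37 Å at the reactant end of the path. Then comes a C8-O2 distance of 2.03 Å at the transition state. The forecast of 1.95 Å for C8-O2 is 0.08 Å shorter than the calculated value and counts as a hit.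

I ask the same question of S4-C1. The reactant structure holds an S4-C1 distance of 1.79 Å at the reactant end of the path. Next I read an S4-C1 distance of 2.10 Å at the transition state. The forecast of 2.15 Å for S4-C1 is 0.05 Å longer than the calculated value and counts as a hit.

How high is the saddle point? I need a convention for that. Barriers are counted from the reactant at its lowest located minimum; unless something else is named they are given in electronic energy, in the gas phase, at ωB97M-V/def2-TZVP//B3LYP-D3(BJ)/def2-SVP. The climb comes out as a barrier in electronic energy above the reactant at its lowest located minimum at ωB97M-V/def2-TZVP//B3LYP-D3(BJ)/def2-SVP in the gas phase that comes to 39.5 kcal/mol. The blind forecast of 33.0 kcal/mol for the barrier in electronic energy above the reactant at its lowest located minimum at ωB97M-V/def2-TZVP//B3LYP-D3(BJ)/def2-SVP in the gas phase lies 6.5 kcal/mol under the calculated value.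

I want the other end of the step too. For the two products the calculation has a reaction energy in electronic energy between the separate, relaxed molecules of the two sides at ωB97M-V/def2-TZVP//B3LYP-D3(BJ)/def2-SVP in the gas phase that comes to 21.2 kcal/mol.

Now the shape of the saddle point. I want numbers for how far each bond has come. By bond order is meant the Wiberg bond order in the IAO basis, by charge the IAO charge, at B3LYP-D3(BJ)/def2-SVP. The two breaking bonds come up for reading now. The bond order of S4-C1 at the transition state, 0.60, is larger than that of C8-O2, 0.27.

C8-N6 and C1-O2 are the bonds to read next. The saddle point holds a bond order of 2.13 for C8-N6 at the transition state and a bond order of 1.51 for C1-O2.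

Two atoms deserve a look at their charges. I set -0.29 e on O2 at the reactant end of the path beside -0.44 e on O2 at the transition state. Likewise I set 0.35 e on S4 at the reactant end of the path beside 0.14 e on S4 at the transition state.

Now the progress of each break. C8-O2 has made 74% of its change in bond order. S4-C1 has made 43% of its change in bond order. C8-O2 is further along than S4-C1 at the transition state. The path runs in one stage. One index remains, and I read a synchronicity of 0.74 at the transition state. On average the two breaking bonds stand at 58% of their change in bond order at the transition state. The blind forecast that the transition state would be central holds: the saddle point is central.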